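Notes to self on the fragmentation `C=[C:9](C)/[CH:5]=[C:6](/N)[N:7](C)N>>C=[C:9](C)[N:7](C)N.N[C:6]#[CH:5]`.

The forecaster thought at once of a nitrogen shift with fragmentation, in which the hydrazinyl nitrogen would give up one carbon for another while a small two-carbon unit would be expelled. What the drawn structures say is plain enough. In the reactant `C=[C:9](C)/[CH:5]=[C:6](/N)[N:7](C)N` N7 is bonded to C6, C6 is double-bonded to C5, and C5 is bonded to C9, the carbon that carries the methyl group and the terminal methylene. In the products `C=[C:9](C)[N:7](C)N` and `N[C:6]#[CH:5]` N7 sits on C9, and C5 and C6 are joined by a triple bond. So N7-C9 forms, C9-C5 breaks and N7-C6 breaks. The reacting atoms C9, C5, C6 and N7 form a ring of four atoms at the transition state.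

Now the reasoning toward the guesses. The forecaster reasoned that a four-centre arrangement should give poor orbital overlap. It thought that C9 would have to accept the nitrogen while giving up its carbon neighbour, and that this should make the barrier very high. The forecaster argued that the lone pair on N7 and the amino group on C6 could help somewhat, through polar character with negative charge gathering on C5. The forecaster assumed that the step would cost energy overall, and it inferred that the transition state should look like the products, that is, late. From that the forecaster expected C9-C5 to be substantially stretched and N7-C9 to be fairly well formed.

The RGD1 data set reports no path followed from this saddle point at a DFT level; it assigned the saddle point to this reaction with a trained classifier. The saddle point and the energies are the set's: electronic energies at B3LYP-D3/TZVP in the gas phase, each side as the set optimised it, each molecule on its own. Ours, at B3LYP-D3(BJ)/def2-SVP on the set's geometries, are the bond orders (Wiberg, IAO basis) and the IAO charges.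

Geometry comes before energies. For the new bond, the optimised saddle point has N7-C9 measuring 1.59 Å at the transition state. On that distance, the forecast of 1.60 Å for N7-C9 came out 0.01 Å too long, which counts as a hit. The carbon-carbon bond of the four-atom ring comes next, and the same structure shows C9-C5 measuring 2.08 Å. The forecast of 2.00 Å for C9-C5 came out 0.08 Å too short, which counts as a hit. The third bond is the one between nitrogen and its old partner, where I note N7-C6 measuring 1.52 Å.

Bond orders say how much of each change is present in this one picture. At the new bond, N7-C9 has made 70% of its change in bond order. At the breaking carbon-carbon bond, C9-C5 has made 59% of its change in bond order. For the old nitrogen-carbon bond, N7-C6 has made 23% of its change in bond order. Two facts worth keeping: N7-C9 is further along than N7-C6 at the transition state, and C9-C5 is further along than N7-C6 at the transition state. The raw bond orders say the same of the two breaking bonds: the bond order of C9-C5 at the transition state, 0.42, is smaller than that of N7-C6, 0.82. The two-carbon unit shows a bond order of 1.91 for C6-C5 at the transition state. As a single measure of evenness I have a synchronicity of 0.73 at the transition state. Averaging gives the overall position: on average the three forming and breaking bonds stand at 51% of their change in bond order at the transition state. As to where the saddle point sits between the two sides, the blind forecast that the transition state would be late does not hold: the transition state is central.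

Energies to finish. Comparing the two sides, the calculation gives a reaction energy that comes to 42.9 kcal/mol. For the way back there is a reverse barrier of 47.3 kcal/mol above the separate products. In the forward direction the saddle point means a barrier above the reactant that comes to 90.2 kcal/mol. Regarding this height, the blind forecast of 95.0 kcal/mol for the barrier came out 4.8 kcal/mol too high.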